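The reactant side shows a fused bicycle, a cyclobutanone sharing one edge with a cyclopropane, bearing two amino groups and one hydroxyl group; the product side shows an open chain with a ketone between two alkenes.

`N[CH:3]1[C:7](=O)[C:8]2(N)[CH2:5][C:4]12O>>N/[CH:3]=[C:4](/O)[C:7](=O)[C:8](N)=[CH2:5]`

In the drawing C7-C4 forms, while C7-C3, C4-C8 and C4-C5 break.

In e, and in the order reactant end of the path, transition state, product end, the labelled atoms bear these IAO charges, at B3LYP-D3(BJ)/def2-SVP: C7 0.34, 0.25, 0.29; C3 -0.07, -0.07, -0.02; C4 0.22, 0.21, 0.07; C8 0.03, 0.13, 0.10; C5 -0.26, -0.42, -0.41. C5 is the methylene carbon of the three-membered ring, bonded to both ring-fusion carbons on the reactant side and standing as the terminal alkene carbon on the product side; among the labelled atoms C5 has become more negative by 0.16 e on the way to the transition state, more than any other. Taken together, the labelled atoms bear more charge, whatever its sign, at the transition state than at either end of the path.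

Bond by bond, the Wiberg order (IAO basis, at B3LYP-D3(BJ)/def2-SVP) at the reactant end of the path, the transition state, the product end: C7-C4 0.06, 0.80, 1.13; C7-C3 0.90, 0.79, 0.04; C4-C8 0.71, 0.13, 0.00; C4-C5 1.00, 0.25, 0.01; C4-C3 0.95, 0.99, 1.53; C8-C5 0.92, 1.49, 1.71. C4-C8 is the edge shared by the two rings, joining the hydroxyl-bearing carbon to the amino-bearing fusion carbon, and C7-C3 joins the carbonyl carbon to the ring carbon that carries the other amino group and one hydrogen. In the computed bond orders, at the transition state C4-C8, which breaks, has gone through 81% of its change in bond order, the most among the bonds that form or break, and C7-C3, which breaks, through 13%, the least. A synchronicity of 1 would mean that the bonds that form or break (C7-C4, C7-C3, C4-C8 and C4-C5) have all gone through the same share of their change in bond order at the transition state; it is 0.74, and the bonds that only change their order are not counted in it. The Wiberg orders of an atom's own changing bonds, summed at the reactant end of the path, then at the transition state, then at the product end: C5 (C4-C5 and C8-C5): 1.92, 1.74, 1.72, with a value at the transition state that is neither its lowest nor its highest by as much as 0.10.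

For this step, in which the carbonyl carbon C7 exchanges one carbon neighbour of the four-membered ring for another and the cyclopropane opens, the calculation gives a barrier in electronic energy above the minimum at the reactant end of the path at ωB97M-V/def2-TZVP//B3LYP-D3(BJ)/def2-SVP in the gas phase that comes to 76.2 kcal/mol.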